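Substituents at the reacting atoms, as drawn in `[CH:4]#[N+:3][O-:2].Cc1cccc(/[CH:1]=[N:9]/C)c1>>Cc1cccc([C@@H:1]2[O:2][N:3]=[CH:4][N:9]2C)c1`: C4 bears one hydrogen, C1 bears one hydrogen and an aryl ring, and N9 bears a methyl group. The step drawn here, read from left to right, is a 1,3-dipolar cycloaddition of a nitrile oxide to an imine. The nitrile oxide `[CH:4]#[N+:3][O-:2]` is a chain of three heavy atoms, C4, N3 and O2, with a triple bond C4-N3, a formal plus charge on N3 and a formal minus charge on O2. The imine `C/[N:9]=[CH:1]/c1cccc(C)c1` has its double bond between C1 and N9, drawn E, and its aryl ring is a phenyl ring with a methyl group meta to C1. The product `Cc1cccc([C@@H:1]2[O:2][N:3]=[CH:4][N:9]2C)c1` is a neutral molecule built on one five-membered ring, with the atoms in the order C1, O2, N3, C4, N9. Two bonds are new on the product side: C4-N9 joins the nitrile oxide carbon to the imine nitrogen, and O2-C1 joins the oxygen to the imine carbon. No pair of atoms bonded on the left comes apart. C4-N3, a triple bond on the left, is a double bond in the product, and N9-C1 drops to a single bond. N9 is now bonded to C1, C4 and its methyl group. C1 now holds four different substituents, namely hydrogen, the aryl ring, O2 and N9, and the product is drawn as one enantiomer. The comparison is of electronic energies in the gas phase; one set of geometries, optimised at B3LYP-D3(BJ)/def2-SVP, serves both levels; by reaction energy is meant the difference between the separate, relaxed molecules of the two sides. The reaction energy of this step is -36.6 kcal/mol at B3LYP-D3(BJ)/def2-SVP, -42.6 kcal/mol at ωB97M-V/def2-TZVP: a shift of -6.0 kcal/mol. For this class (74 counted steps), the shift has its median at -4.7 kcal/mol; -6.1 kcal/mol to -3.9 kcal/mol holds eight of ten; among those counted, this step lies inside that span. For a further step of this class, take 4.7 kcal/mol off the value at B3LYP-D3(BJ)/def2-SVP, and the result estimates its reaction energy at ωB97M-V/def2-TZVP, usually to within 1.4 kcal/mol, as far as that span reaches from the median; what the margin covers is the shift's spread among the counted steps, not the error of either level. On this step: -36.6 kcal/mol less 4.7 kcal/mol gives -41.3 kcal/mol, where ωB97M-V/def2-TZVP gives -42.6 kcal/mol, 1.3 kcal/mol away, inside the margin.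

How often such an estimate holds was counted on some computed cases of the class; for further cases it may hold less often.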